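Picture what the forecaster had on the desk: the two reactants, the two products, and the list of bonds that change. What was missing? Every number of the calculation.

You can read the same structures yourself. One reactant is `[CH2:6]=[CH2:4]`, the other is `CC(C)(C)[CH:5]=[CH2:1]`. In the second, C5 carries H5 and the tert-butyl group, and C1 carries H1. The products are `[CH3:6][CH3:4]` and `CC(C)(C)[C:5]#[CH:1]`. So C5-H5 breaks and C1-H1 breaks, while C4-H5 forms and C6-H1 forms. The reacting atoms C5, C1, H1, C6, C4 and H5 make a ring of six atoms at the transition state.

How did the forecaster get from there to a barrier? The forecaster reasoned that a double hydrogen transfer between plain hydrocarbons would cost a great deal even without any thermodynamic handicap. It reasoned that making a triple bond out of a double bond should cost more than saturating the other alkene gives back. The forecaster thought that C5 and C1 would have to begin bending toward the alkyne's linear shape while both hydrogens sit between their carbons. The forecaster concluded that the product-side handicap should push the expected barrier up further.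

And the geometry? The forecaster expected the breaking bonds to hydrogen to be stretched further than the forming ones, because it thought the unfavourable energy balance should shift the saddle point toward the products. The forecaster judged that the barrier would outweigh the reaction energy so heavily that the overall character should stay balanced. Its guess for the look of the transition state was therefore central.

The RGD1 data set gives the saddle point and the energies: electronic energies at B3LYP-D3/TZVP in the gas phase, each side as the set optimised it, each molecule on its own. Ours, on the set's geometries, are the bond orders (Wiberg, IAO basis) and the IAO charges, at B3LYP-D3(BJ)/def2-SVP. The set assigned the saddle point to this reaction with a trained classifier, and it reports no path followed from it at a DFT level.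

Now take the geometry, one hydrogen at a time. Look at H5, which sits between C5 and C4. The optimised saddle point has C4-H5 at 1.32 Å at the transition state. On that distance, the forecast of 1.38 Å for C4-H5 is 0.06 Å longer than the calculated value and counts as a hit. The partner distance for the same hydrogen is C5-H5 at 1.41 Å.

What about H1, between C1 and C6? Here the calculation finds C1-H1 at 1.38 Å. The forecast of 1.46 Å for C1-H1 is 0.08 Å longer than the calculated value and counts as a hit. On the ethylene side of this hydrogen you find C6-H1 at 1.35 Å.

How do the two hydrogens compare? For the forming pair, C4-H5 at the transition state, 1.32 Å, and C6-H1, 1.35 Å, are about the same. For the breaking pair, C5-H5 at the transition state, 1.41 Å, and C1-H1, 1.38 Å, are about the same.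

Lengths are one view of the saddle point, and bond orders are another. For H5, C5-H5 stands at 57% of its change in bond order at the transition state, and C4-H5 stands at 55% of its change in bond order. For H1, C1-H1 stands at 54% of its change in bond order, and C6-H1 stands at 52% of its change in bond order. The two carbon-carbon bonds of the ring show a C5-C1 bond order of 2.31 and a C4-C6 bond order of 1.31. Over the ring as a whole, on average the four forming and breaking bonds stand at 54% of their change in bond order, and the bond orders yield a synchronicity of 0.98 at the transition state. Where does that place the saddle point between the two sides? The blind forecast that the transition state would be central holds: this is a central transition state.

That leaves the energies. How do the two sides stand to one another? The data set has a reaction energy of 8.1 kcal/mol. For the way back there is a reverse barrier above the separate products that comes to 45.7 kcal/mol. In the forward direction the computed climb is a barrier of 53.8 kcal/mol above the separate reactants. As for the height: the blind forecast of 65.0 kcal/mol for the barrier lies 11.2 kcal/mol over the calculated value.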